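Begin with what was visible: the drawing `[CH:5]#[N+:8][CH2-:2].C[C:7](C)=[CH:4]C(F)F>>C[C:7]1(C)[CH:5]=[N:8][CH2:2][C@@H:4]1C(F)F` and the list of bonds that change. Every energy, length and charge stayed hidden from the forecaster. As drawn, from left to right, this step is a 1,3-dipolar cycloaddition of a nitrile ylide to an alkene. Partner A is `[CH:5]#[N+:8][CH2-:2]`, which bears C2, C5 and N8, and partner B is `C[C:7](C)=[CH:4]C(F)F`, which bears C4 and C7. C2 is the methylene end of partner A and C5 is its other carbon, with N8 between them. Partner B carries two methyl groups on C7 and the difluoromethyl group on C4. Two bonds form, C5-C7 and C2-C4. The drawn product holds a five-membered ring.

What can be reasoned from that alone? The forecaster reasoned that the filled orbital of partner A, which it took to be largest at C2 (probably a mistake, as in this nitrile ylide that orbital is usually held to be largest at C5), should reach into the empty orbital of partner B. It reasoned that the difluoromethyl group should put the larger empty-orbital coefficient on C4 (probably also a mistake, as such a group usually puts it on the far carbon, C7), so on these premises C2 would attach at C4 and C2-C4 should be the short bond of the two. The forecaster expected C5-C7 to stay long, since it would have to form at a carbon carrying two methyl groups. The forecaster thought that partner A should pay a small cost to bend and that the electron-poor alkene should help, while the two methyl groups on C7 should add some cost. The forecaster concluded that a strongly exothermic step should have an early, reactant-like saddle point.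

Each of these claims needs its own number, and the height of the barrier comes first. Energies are given in electronic energy at ωB97M-V/def2-TZVP//B3LYP-D3(BJ)/def2-SVP in the gas phase and a barrier is counted from the separated molecules, unless something else is named. One figure to weigh is a barrier that comes to 4.2 kcal/mol in electronic energy above the separated molecules at B3LYP-D3(BJ)/def2-SVP in the gas phase. The figure to test is a barrier that comes to 7.4 kcal/mol in electronic energy above the separated molecules at ωB97M-V/def2-TZVP//B3LYP-D3(BJ)/def2-SVP in the gas phase. The blind forecast of 10.0 kcal/mol for the barrier in electronic energy above the separated molecules at ωB97M-V/def2-TZVP//B3LYP-D3(BJ)/def2-SVP in the gas phase proved 2.6 kcal/mol too high.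

What does reaching the saddle point cost each partner? The electronic distortion energy of partner B at B3LYP-D3(BJ)/def2-SVP in the gas phase, 6.8 kcal/mol, is smaller than that of partner A, 10.8 kcal/mol. Against that cost stands an electronic interaction energy of -13.3 kcal/mol between the two distorted partners at the transition state at B3LYP-D3(BJ)/def2-SVP in the gas phase. And what lies at the far end of the path? There the calculation arrives at a -76.2 kcal/mol reaction energy in electronic energy between the separate, relaxed molecules of the two sides at ωB97M-V/def2-TZVP//B3LYP-D3(BJ)/def2-SVP in the gas phase.

Which way does charge move on the way up? Two things must be known: the orbital gaps and the charge actually shifted. The gap from the HOMO of partner B to the LUMO of partner A at B3LYP-D3(BJ)/def2-SVP, 6.8 eV, is larger than the gap from the HOMO of partner A to the LUMO of partner B at B3LYP-D3(BJ)/def2-SVP, 5.5 eV. A word on terms is needed here: by bond order is meant the Wiberg bond order in the IAO basis, by charge the IAO charge, at B3LYP-D3(BJ)/def2-SVP. Partner A has given up 0.11 e of charge at the transition state, and partner B has taken up 0.11 e of charge at the transition state.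

Now the geometry, one new bond at a time. The optimised structure has C5-C7 at 2.38 Å at the transition state. The forecast of 2.75 Å for C5-C7 proved 0.37 Å too long. The other new bond needs the same test, and the same structure has C2-C4 at 2.50 Å. The forecast of 2.20 Å for C2-C4 proved 0.30 Å too short. For scale, the path ends with C5-C7 at 1.52 Å at the product end of the path and C2-C4 at 1.55 Å.

Lengths alone leave open how much bonding exists at the saddle point, so the bond orders must be consulted. The computed values are C5-C7 with a bond order of 0.24 at the transition state and C2-C4 with a bond order of 0.22. What of the bonds inside each partner? The same point has C7-C4 with a bond order of 1.59 and N8-C2 with a bond order of 1.48. Is there any intermediate to reckon with? The path has a single stage. One last question remains, on where along that path the saddle point stands. On average the two forming bonds stand at 24% of their change in bond order at the transition state. The blind forecast that the transition state would be early holds: the saddle point is early.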